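`FC(F)[C:7]1=[CH:3][CH:6]=[CH:1][CH2:8][S:2]1>>FC(F)[C:7](/[CH:3]=[CH:6]\[CH:1]=[CH2:8])=[S:2]`

`COC(=O)[C:7]1=[CH:3][CH:6]=[CH:1][CH2:8][S:2]1>>COC(=O)[C:7](/[CH:3]=[CH:6]\[CH:1]=[CH2:8])=[S:2]`

The pair shown is made of two reactions of a single class: from left to right as drawn, a six-electron ring opening of a 2H-thiopyran, in which the bond from sulfur to the saturated ring carbon breaks, to an open-chain thiocarbonyl compound with a cis middle double bond each time.

The single change between the two structures is the group on C7: a difluoromethyl group in the difluoromethyl member, a methoxycarbonyl group in the methoxycarbonyl member. The left-hand side of each reaction is a six-membered ring of five carbon atoms and one sulfur atom. Its atoms are joined in the sequence S2, C7, C3, C6, C1, C8, and back to S2. The right-hand side of each reaction is an open chain with the sulfur atom S2 at one end and the methylene carbon C8 at the other. The bonds that change are the same in both members. S2-C8 breaks, and this opens the ring. S2-C7 rises to a double bond, C6-C3 rises to a double bond, and C8-C1 rises to a double bond. C3-C7 drops to a single bond, and C1-C6 drops to a single bond. The changed group stands on C7 on both sides of each reaction: on the left-hand side on a ring carbon bonded to S2, on the right-hand side on the thiocarbonyl carbon. It therefore sits on an atom whose bonds change, and next to S2, one end of the bond that breaks.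

Right-hand side less left-hand side, taken between the reactant and the product, each at its lowest located minimum: that is either member's reaction energy; which member has the lower, that is the more negative, reaction energy is said only for differences above 1.0 kcal/mol; structures are not part of the comparison: reactants and products are the gas-phase ones in both media; only the medium changes; the reaction energies stay electronic and at B3LYP-D3(BJ)/def2-SVP. In the gas phase, 14.6 kcal/mol is computed as the reaction energy of the difluoromethyl member, 19.2 kcal/mol as that of the methoxycarbonyl member; the difluoromethyl member's reaction energy is the lower of the two, by 4.6 kcal/mol. Taken in a conductor-like polarizable continuum model of toluene, the reaction energy is 14.8 kcal/mol in the difluoromethyl member's case and 19.3 kcal/mol in the methoxycarbonyl member's; the difluoromethyl member's reaction energy is the lower of the two, by 4.5 kcal/mol. Subtracting the difluoromethyl member's reaction energy from the methoxycarbonyl member's gives the energy of a formal exchange: the methoxycarbonyl member's reaction forwards, the difluoromethyl member's backwards. On going from the gas phase to the conductor-like model of toluene the reaction energy of the difluoromethyl member shifts by +0.2 kcal/mol, the one of the methoxycarbonyl member by +0.1 kcal/mol; the difference was +4.6 kcal/mol and becomes +4.5 kcal/mol: a change of 0.1 kcal/mol. In this class, where 222 pairs of 205 reactions are counted, the median sizes are 0.7 kcal/mol for the shift of a reaction energy and 0.3 kcal/mol for the change of a difference; in eight pairs out of ten the change stays at 0.6 kcal/mol or less; 181 pairs can be ranked in the gas phase, and in the conductor-like model of toluene the ranking is unchanged in 177, reversed in none and lost, as too close, in 4; that count includes this pair. For one more pair from the class, no correction is applied: the difference in the gas phase is taken over in the conductor-like model of toluene, and eight times out of ten that misses by 0.6 kcal/mol or less; the lower member stays the lower in 177 of 181 pairs that can be ranked; the 0.3 kcal/mol of a difference compares with 0.7 kcal/mol for a reaction energy on its own: at least double; the counts compare one setting with the other and give no verdict on the continuum model. Carried over unchanged, this pair's difference would be off by 0.1 kcal/mol, within the 0.6 kcal/mol allowed; and the difluoromethyl member keeps the lower reaction energy from the gas phase to the conductor-like model of toluene.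

How often such an estimate holds was counted on some computed cases of the class; for further cases it may hold less often.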